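Groups around the reacting atoms, read off the drawing: `COc1ccc([C:2]#[N+:6][CH2-:1])cc1.CO[CH:3]=[CH2:9]>>COc1ccc([C:2]2=[N:6][CH2:1][C@@H:3](OC)[CH2:9]2)cc1`. C2 carries a para-methoxyphenyl ring, C3 carries a methoxy group, and C1 and C9 are methylene ends. In `[CH2-:1][N+:6]#[C:2]c1ccc(OC)cc1`, a nitrile ylide, C2 is joined to N6 by a triple bond and N6 is joined to C1 by a single bond. That is a chain of three atoms, with a formal plus charge on N6 and a formal minus charge on C1, and its two ends are C2 and C1. The other partner, `[CH2:9]=[CH:3]OC`, is methyl vinyl ether, and it brings two atoms, C3 and C9, joined by a double bond. C3 holds the ether oxygen and one hydrogen; C9 holds two hydrogens and nothing else.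

The product `COc1ccc([C:2]2=[N:6][CH2:1][C@@H:3](OC)[CH2:9]2)cc1` is a five-membered ring with one nitrogen in it and no formal charges. Going round it, the atoms run C2, N6, C1, C3, C9 and close on C2. Reading the new connections off that ring, C2-C9 forms and C1-C3 forms, both in the same step, so two bonds form and nothing breaks. C9-C3 drops to a single bond. The triple bond between C2 and N6 is drawn as a double bond in the product, and C1-N6 is drawn as a single bond on both sides. C9 stands between C2 and C3 in the ring, and C1 stands between N6 and C3. The aryl ring stays on C2, and the methoxy group stays on C3, which is a new stereocentre drawn with one configuration. Neither group changes a bond of its own. What the drawing cannot give is the height of the saddle point on the way to this ring.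

Each number in a solvent rests on single points at the gas-phase geometries, in electronic energy at B3LYP-D3(BJ)/def2-SVP, and is set against the gas phase; the barrier is counted from the complex of the two partners; up to 0.5 kcal/mol counts as about the same. The calculation gives this ring closure a barrier of 14.2 kcal/mol in the gas phase. Acetonitrile raises the barrier by 0.9 kcal/mol in the conductor-like model and raises it by 1.3 kcal/mol in SMD. Toluene raises the barrier by 0.5 kcal/mol in the conductor-like model and raises it by 0.4 kcal/mol in SMD: both count as about the same as in the gas phase. Between the two solvents in the conductor-like model the barrier differs by 0.4 kcal/mol, which counts as about the same. By charge is meant the IAO charge. The labelled atoms are C1, N6 and C2 of the nitrile ylide and C3 and C9 of the ether, and at them C2-C9 and C1-C3 form while C9-C3 drops to a single bond. The labelled atoms bear about as much charge, whatever its sign, at the transition state as at the reactant end of the path. Take 100 steps computed alike whose labelled atoms bear about as much charge, signs aside, at the transition state: acetonitrile in the conductor-like model lowers the barrier in 55 of them, leaves it about the same in 33 and raises it in 12; this step is among the 12 with the higher barrier; in SMD acetonitrile raises this step's barrier.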